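`C[N-:4][N+:6]#[C:1]C(F)(F)F.C[CH:3]=[CH2:2]`

A trifluoromethyl group sits on C1 and a methyl group on N4 in the reaction `C[N-:4][N+:6]#[C:1]C(F)(F)F.C[CH:3]=[CH2:2]>>C[N:4]1[N:6]=[C:1](C(F)(F)F)[C@@H:3](C)[CH2:2]1`. As drawn, from left to right, this step is a 1,3-dipolar cycloaddition of a nitrile imine to an alkene. In the nitrile imine, N4 carries a formal negative charge, N6 a formal positive charge, and N6 is joined to C1 by a triple bond. The alkene is propene: C3 bears a methyl group and one hydrogen, and C2 is a methylene end. Two bonds form: C1-C3 links the carbon with the trifluoromethyl group to the carbon with the methyl group, and N4-C2 links the methylated nitrogen to the methylene end. C3-C2 drops to a single bond, and C1-N6 drops from a triple to a double bond. The product is a five-membered ring of N4, N6, C1, C3 and C2, with no formal charge on either nitrogen, and C3 is a stereocentre. The zero of every barrier is the separated molecules; every barrier here is an electronic energy at B3LYP-D3(BJ)/def2-SVP; every structure stays as optimised in the gas phase; a solvent model changes the energy alone. The barrier of this step is 2.7 kcal/mol in the gas phase, 4.7 kcal/mol in a conductor-like polarizable continuum model of acetonitrile, a shift of +2.0 kcal/mol with the change of medium. With 217 steps of this class counted, eight of ten shifts lie from +1.4 kcal/mol to +3.0 kcal/mol, around a median of +2.2 kcal/mol; this step belongs to those counted and lies within that span. Should a further step of the class come up, the barrier in the gas phase plus 2.2 kcal/mol serves as the estimate of the one in the conductor-like model of acetonitrile; the margin on that is 0.8 kcal/mol, the farthest that the span runs from its median; the margin speaks of the shift alone and leaves open whether the continuum model is right. This step's barrier by the rule is 2.7 kcal/mol plus 2.2 kcal/mol, which is 4.9 kcal/mol; computed in the conductor-like model of acetonitrile, the barrier is 4.7 kcal/mol, and that leaves 0.2 kcal/mol, inside the margin; had nothing been added, 2.0 kcal/mol would lie between the two.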